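`N#[N+][C:2]([C:3]#[N:7])=[CH:9][O-]`

Nothing here may be taken on trust, so the drawing comes first. C2 carries two groups: a diazonium group and a cyano group, whose carbon is C3 and whose nitrogen is N7. C2 is also joined by a double bond to C9, and C9 carries one hydrogen and an oxygen with a formal negative charge. The reaction as drawn is `N#[N+][C:2]([C:3]#[N:7])=[CH:9][O-]>>[N-]=[N+]=[C:2]=[C:3]=[N:7][CH:9]=O`.

Compare the two sides atom by atom. C9, with its hydrogen and its oxygen, is bonded to C2 on the left and to N7 on the right. The unit has moved from the carbon that bears the cyano group to that group's nitrogen. N7-C9 forms and C2-C9 breaks. C3-C2 is drawn single on the left and double on the right, as are the bond from C9 to its oxygen and the bond from C2 to the diazonium group, and N7-C3 is drawn triple on the left and double on the right, as is the bond between the diazonium nitrogens. The two nitrogens stay attached to C2 on both sides. At the transition state, the reacting atoms C2, C3, N7 and C9 form a ring of four atoms.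

A drawing of two ends says which bonds differ and nothing more. A single arrow between them names neither a path nor a height. What has to be known? Where on the path does the transition state lie? How high is it? And do N7-C9 and C2-C9 change together, or one after the other?

Every number needs its convention: energies are given in electronic energy at B3LYP-D3(BJ)/def2-SVP in the gas phase, unless something else is named, and a barrier is counted from the minimum at the reactant end of the path. For the bonds, the bond orders are of Wiberg's kind, in the IAO basis and the charges are IAO charges.

The atom to watch is C9, with its old neighbour and its new one. What are the two distances around it, and what is the energy, at a point on the way up? At 25% of the stretch of the path in which the bonds change the electronic energy at B3LYP-D3(BJ)/def2-SVP in the gas phase is 24.3 kcal/mol above the minimum at the reactant end of the path, with N7-C9 at 2.93 Å (bond order 0.03), C2-C9 at 1.54 Å (0.89).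

The next thing to pin down is the top of the path, and its place and its height are separate matters. For the place, the transition state lies at 63% of the stretch of the path in which the bonds change, and judged by how far the bond changes have come, the transition state is central. For the height, the calculation gives a barrier of 71.3 kcal/mol in electronic energy above the minimum at the reactant end of the path at B3LYP-D3(BJ)/def2-SVP in the gas phase. Beside it stands a barrier of 75.4 kcal/mol in electronic energy above the minimum at the reactant end of the path at ωB97M-V/def2-TZVP//B3LYP-D3(BJ)/def2-SVP in the gas phase.

That leaves the question of sequence, and a sceptic asks it of each bond separately. C2-C9 is half changed at 51% of the stretch of the path in which the bonds change, and N7-C9 is half changed at 73% of that stretch. Along the path C2-C9 changes before N7-C9. Does the path pause anywhere on the way? The path has a single stage.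

One more look at C9 is needed, now beyond the transition state: how do its two distances stand there, and what is the energy? At 75% of the stretch of the path in which the bonds change the electronic energy at B3LYP-D3(BJ)/def2-SVP in the gas phase is 60.2 kcal/mol above the minimum at the reactant end of the path, with N7-C9 at 1.77 Å (bond order 0.58), C2-C9 at 2.52 Å (0.09). The point at 75% of that stretch is not the path's end: its energy stands 40.2 kcal/mol above the minimum at the product end of the path. There remains a reaction energy of 20.0 kcal/mol in electronic energy between the minima at the two ends of the path at B3LYP-D3(BJ)/def2-SVP in the gas phase. With the geometries unchanged, a better level, ωB97M-V/def2-TZVP, gives this step a reaction energy of +32.4 kcal/mol.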